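Notes to self, starting at the reactant end of the path, with every bond as drawn on the left. The step: `[CH2:4]=[O+:8][O-:1].C1CC1C(C[OH:9])C1CC1>>C1CC1C(C[O:9][CH2:4][O:8][OH:1])C1CC1`. On the left side there are two molecules. One is `[CH2:4]=[O+:8][O-:1]`, a chain of three heavy atoms: C4 is doubly bound to O8, which carries a positive formal charge, and O1 at the other end carries a negative one. The other is the alcohol `C1CC1C(C[OH:9])C1CC1`, in which O9 bears H9 and sits on a methylene group. The carbon next to that methylene group holds two three-membered rings, and both rings appear unchanged on the right.

The step drawn here, read from left to right, is an addition of the O-H bond of a single water or alcohol molecule across a carbonyl oxide, computed in the gas phase.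

Now compare the two sides atom by atom. C4-O9 forms, O1-H9 forms and O9-H9 breaks, so that makes two new bonds and one lost, and H9 moves from O9 to O1. C4-O8 drops to a single bond. On the right the chain runs from O9 through C4 and O8 to O1, and O1 now carries the former H9. C4 sits between two oxygens, and both formal charges are gone from the drawing.

Those are the structures; the rest has to come from the calculation. Unless something else is named, an energy here is an electronic energy at B3LYP-D3(BJ)/def2-SVP in the gas phase and a barrier is counted from the complex of the two partners. Bond orders are Wiberg bond orders in the IAO basis.

Three bonds to watch along the way: C4-O9, O1-H9 and O9-H9. 3% of the way along the stretch of the path in which the bonds change, the electronic energy at B3LYP-D3(BJ)/def2-SVP in the gas phase lies 1.6 kcal/mol above the complex of the two partners; C4-O9 measures 2.27 Å (bond order 0.17), O1-H9 measures 1.78 Å (0.12), O9-H9 measures 0.99 Å (0.75).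

How high is the top of the climb? The calculation gives a 2.4 kcal/mol barrier above the complex of the two partners, in electronic energy at B3LYP-D3(BJ)/def2-SVP in the gas phase. Beside it stands a 1.6 kcal/mol barrier above the complex of the two partners, in electronic energy at ωB97M-V/def2-TZVP//B3LYP-D3(BJ)/def2-SVP in the gas phase.

Where does the transition state lie on the stretch in which the bonds change? 22% of the stretch of the path in which the bonds change lies before the transition state.

How far have the three drawn bonds changed at that point, on average? At the transition state the three forming and breaking bonds stand, on average, at 17% of their change in bond order; under 40% counts as early and over 60% as late, so it is early; the per cent of the stretch measures something else, the place on the way.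

At the transition state, which of the two new bonds has come further, C4-O9 or O1-H9? At the transition state, C4-O9 is further along than O1-H9.

Then the hydrogen, which has to leave O9 and arrive on O1. Do the two bonds to H9 change together, or one after the other? Along the path O1-H9 and O9-H9 change together.

And where along the stretch does the new bond to C4 reach the middle of its change? C4-O9 reaches half of its change at 40% of the stretch of the path in which the bonds change.

The path runs in one stage.

One more look at the same three bonds, C4-O9, O1-H9 and O9-H9, with H9 now on the O1 side. 96% of the way along the stretch of the path in which the bonds change, the electronic energy at B3LYP-D3(BJ)/def2-SVP in the gas phase lies 37.8 kcal/mol below the complex of the two partners; C4-O9 measures 1.40 Å (bond order 0.97), O1-H9 measures 0.98 Å (0.81), O9-H9 measures 1.89 Å (0.06).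

At 96% of that stretch the path is not yet at its end: the energy there lies 3.5 kcal/mol above the minimum at the product end of the path. For the whole step the calculation arrives at a reaction energy that comes to -41.3 kcal/mol between the minima at the two ends of the path, in electronic energy at B3LYP-D3(BJ)/def2-SVP in the gas phase.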